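Groups first, read straight off the drawing of `COc1ccc(/[CH:1]=[CH:3]\[CH2:2][SiH3:6])cc1`. C1 carries one hydrogen and an aryl ring, a benzene ring with a methoxy group para to the point of attachment. C1 is doubly bonded to C3, and C3 has one hydrogen. C3 is singly bonded to C2, a methylene carbon with two hydrogens. C2 carries Si6, the silicon of a silyl group with three hydrogens on it. Across the double bond, the aryl ring and C2 are drawn cis. So the chain runs aryl ring, C1, C3, C2, Si6, and silicon sits two carbons away from the aryl-bearing carbon.

Now the change, written out as `COc1ccc(/[CH:1]=[CH:3]\[CH2:2][SiH3:6])cc1>>COc1ccc([C@@H:1]([CH:3]=[CH2:2])[SiH3:6])cc1`. The silyl group travels along the three-carbon unit from one end to the other: Si6-C1 forms and Si6-C2 breaks in the same step. The carbon skeleton stays connected in the same order while the double bond changes place: C3-C1 drops to a single bond and C2-C3 rises to a double bond.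

The product is `[CH2:2]=[CH:3][C@@H:1]([SiH3:6])c1ccc(OC)cc1`. Its C1 now holds four different groups: the hydrogen it started with, the aryl ring, the silyl group and a vinyl group. That makes C1 a stereocentre, drawn here as one specific configuration. The vinyl group is made of C3, still with its one hydrogen, and C2, now a terminal methylene carbon with its two hydrogens. The methoxy group stays on the ring, para to C1, and the three hydrogens stay on silicon. Reactant and product are isomers, with the same atoms joined in a new way.

This reaction's class has a card, which rests on 33 reactions of our own computing; each is, as drawn, a 1,3-silyl shift of an allylsilane, and has a path that joins its two ends; all of them start from an (E)- or (Z)-3-substituted allylsilane with three hydrogens on silicon, an (E)-3-substituted allyldimethylsilane, or an (E)-crotylsilane with two hydrogens and an aryl or tert-butyl group on silicon; this reaction, of which the same holds, is not among them. Energies are electronic energies at ωB97M-V/def2-TZVP//B3LYP-D3(BJ)/def2-SVP in the gas phase; a barrier counts from the minimum at the reactant end of the path. The card's barriers have a median of 47.1 kcal/mol, which is the card's estimate for this reaction; eight of ten lie between 45.4 kcal/mol and 49.9 kcal/mol. As an estimate for a member left out, the median of the others has a mean absolute error of 1.8 kcal/mol; for 76% of the members it lies within two kcal/mol. This reaction's barrier from the calculation itself is 48.3 kcal/mol. Against the card's middle eight tenths this barrier lies inside the span. At 1.2 kcal/mol too low, the estimate's miss is smaller than the card's mean error of 1.8 kcal/mol. At the saddle point, Si6-C1 measures 2.29 Å to 2.40 Å in eight of ten of the card's reactions; the estimate, their median, is 2.36 Å, the calculated length 2.40 Å, 0.04 Å apart; Si6-C2 measures 2.33 Å to 2.49 Å in eight of ten of the card's reactions; the estimate, their median, is 2.37 Å, the calculated length 2.41 Å, 0.04 Å apart. The saddle point is central, judged by how far the bond changes have come.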